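`O=[C:3]=[CH:7]Br.CCO[CH:9]=[CH2:6]`

As drawn, bromine sits on C7, right next to the ketene carbon C3, and the ethoxy group sits on C9, next to the methylene end C6: `O=[C:3]=[CH:7]Br.CCO[CH:9]=[CH2:6]>>CCO[C@H:9]1[C@H:7](Br)[C:3](=O)[CH2:6]1`. As drawn, from left to right, this step is a [2+2] cycloaddition of a ketene with an alkene to a cyclobutanone. In the ketene `O=[C:3]=[CH:7]Br`, C3 holds the oxygen by a double bond and is doubly bound to C7 as well, and C7 carries one hydrogen beside the bromine. The alkene `[CH2:6]=[CH:9]OCC` is ethyl vinyl ether: the ether oxygen joins the ethyl group to C9, which carries one hydrogen and is doubly bound to C6. Two bonds form, C7-C9 and C3-C6. C7-C3 drops to a single bond, and C6-C9 drops to a single bond. New in the product `CCO[C@@H:9]1[CH2:6][C:3](=O)[C@H:7]1Br` is the ring C3, C7, C9, C6: C3 is now the ketone carbon, and C7 and C9 each keep their hydrogen and substituent. Both barriers count from the separated molecules, at B3LYP-D3(BJ)/def2-SVP in the gas phase, with geometries and harmonic frequencies of that level; in this class two molecules meet at the saddle point. To the electronic barrier is added the change in zero-point energy, the energy that a molecule's vibrations keep even at absolute zero. A correction of +1.4 kcal/mol leads from this step's barrier of 6.5 kcal/mol in electronic energy to 7.9 kcal/mol with zero-point energy. A median correction of +1.4 kcal/mol comes from 80 counted steps of the class; the range +0.9 kcal/mol to +1.9 kcal/mol covers four of five; the step told here lies inside that range. For a further step of the class: its electronic barrier plus 1.4 kcal/mol, margin 0.5 kcal/mol: enough in at least four of five counted steps. Here: 7.9 kcal/mol by the sum, 7.9 kcal/mol by the calculation: 0.0 kcal/mol apart, inside the margin.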